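What changes in this reaction, and which other reactions change the same bonds? Start from the drawing. The reactant is `C[C:9]1=[CH:6][N:1](N)CO1`, a ring of five atoms in which N1 is joined to C6 and C6 is joined by a double bond to C9. The ring is completed by an oxygen atom on C9 and a methylene group between that oxygen and N1. C9 also bears a methyl group, and N1 bears an amino group outside the ring.

The product is `C[C@:9]12OC[N@@+:1]1(N)[CH-:6]2`. A new bond N1-C9 forms. N1, C6 and C9 were already linked in a chain, so a small ring of three atoms closes inside the old one. C9-C6 drops to a single bond. As drawn, N1 now has four neighbours and carries a positive formal charge, while C6 carries a negative one. Nothing leaves the molecule and no bond breaks.

What has to be fixed before a height can be named? A convention: energies are given in electronic energy at ωB97M-V/def2-TZVP//B3LYP-D3(BJ)/def2-SVP in the gas phase, unless something else is named, and a barrier is counted from the minimum at the reactant end of the path. How high is the climb for this molecule itself? The computed path has a barrier of 81.5 kcal/mol in electronic energy above the minimum at the reactant end of the path at ωB97M-V/def2-TZVP//B3LYP-D3(BJ)/def2-SVP in the gas phase. Where does the product lie? The two ends of the path are separated by a reaction energy of 73.7 kcal/mol in electronic energy between the minima at the two ends of the path at ωB97M-V/def2-TZVP//B3LYP-D3(BJ)/def2-SVP in the gas phase. As to where the saddle point lies along the way, this is a late transition state.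

Now back to the opening question. What would somebody have had in hand who knew only the drawings and a set of related reactions? First it must be clear what makes them related, and how many were counted.

The members of the class share this much: N1-C9 forms, and C9-C6 changes its bond order, from one reactant molecule, in the RGD1 data set, computed anew at B3LYP-D3(BJ)/def2-SVP. Nothing else is shared by rule. The numbers of the class are counted over 33 of the reactions of this class from the RGD1 data set that we have computed anew, drawn by lot, each with a path of our own that joins its two ends.

What do those reactions cost? Their anchor is a median barrier of the class of 62.9 kcal/mol in electronic energy above the minimum at the reactant end of the path. How wide is the spread upward? The upper end is marked by a 90th-percentile barrier of the class of 87.7 kcal/mol. The products of the set are placed by a median reaction energy of the class of 52.7 kcal/mol in electronic energy.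

How does that knowledge serve for the present molecule? Here the class card's estimate of 62.7 kcal/mol for the barrier in electronic energy above the minimum at the reactant end of the path at ωB97M-V/def2-TZVP//B3LYP-D3(BJ)/def2-SVP in the gas phase, made without this reaction, came out 18.8 kcal/mol too low. How good is such a figure when tested on the set itself? That test yields a mean absolute error of 12.5 kcal/mol for the card's own estimate of the barrier in electronic energy (the median of the other members), each member left out in turn.

Can the geometry of the saddle point be approached in the same way? For the new bond the set shows a median N1-C9 length of 1.84 Å at the transition states of the class, between a 10th-percentile N1-C9 length of 1.74 Å and a 90th-percentile N1-C9 length of 1.94 Å. The optimised saddle point of this reaction has N1-C9 measuring 1.78 Å at the transition state. For that distance, the class card's estimate of 1.85 Å for N1-C9 at the transition state, made without this reaction, came out 0.07 Å too long.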